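`C[C:4]#[N+:1][S-:8].C[C:9](C)=[N:3]CC#N`

Two bonds have to be made in this step, C4-C9 and S8-N3, and none has to break outright. The step as drawn is `C[C:4]#[N+:1][S-:8].C[C:9](C)=[N:3]CC#N>>C[C:4]1=[N:1][S:8][N:3](CC#N)[C:9]1(C)C`. The left partner, `C[C:4]#[N+:1][S-:8]`, is a chain of four heavy atoms: a methyl group on C4, a triple bond from C4 to N1, then S8 on N1, with the positive formal charge on N1 and the negative one on S8. The right partner, `C[C:9](C)=[N:3]CC#N`, has a double bond from C9 to N3, two methyl groups on C9, and on N3 a methylene that carries a cyano group. The cyano group is drawn alike on both sides, and so is the bond from N1 to S8. C4 and S8 of the left partner each take one atom of the C9-N3 double bond. C4 bonds to C9 and S8 bonds to N3, so a ring closes through N1. The product, `C[C:4]1=[N:1][S:8][N:3](CC#N)[C:9]1(C)C`, holds a five-membered ring. C9-N3 drops to a single bond. C4-N1, drawn triple on the left, is drawn double in the ring, and the formal charges on N1 and S8 are gone. S8 is now bonded to both N1 and N3, and C9 keeps both methyl groups.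

As drawn, from left to right, this step is a 1,3-dipolar cycloaddition of a nitrile sulfide to an imine. This way round is computed here as a rival to the other one; whether partners of these two kinds take it in an experiment is not said here.

For the numbers, what follows is electronic energy at B3LYP-D3(BJ)/def2-SVP in the gas phase wherever nothing else is named, with each barrier counted from the complex of the two partners. By bond order is meant the Wiberg bond order in the IAO basis. On the left partner the atoms to watch are C4 and S8, on the right partner C9 and N3. Take those two pairs, C4 with C9 and S8 with N3: at 3% of the stretch of the path in which the bonds change the electronic energy at B3LYP-D3(BJ)/def2-SVP in the gas phase is 12.2 kcal/mol above the complex of the two partners, with C4-C9 at 2.62 Å (bond order 0.05), S8-N3 at 2.77 Å (0.06).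

Where on the way does the transition state lie? The transition state lies at 40% of the stretch of the path in which the bonds change. How high is that pass? The calculation finds a 21.7 kcal/mol barrier in electronic energy above the complex of the two partners at B3LYP-D3(BJ)/def2-SVP in the gas phase. Beside it stands a 26.4 kcal/mol barrier in electronic energy above the complex of the two partners at ωB97M-V/def2-TZVP//B3LYP-D3(BJ)/def2-SVP in the gas phase. How far have the two forming bonds come at that point? The two forming bonds have made 36% of their change in bond order at the transition state, on average: by that measure (under 40% early, over 60% late) it is early; where it lies on the way, in per cent of the stretch, is another measure. The path has a single stage.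

Then turn back to C4-C9 and S8-N3: at 74% of the stretch of the path in which the bonds change the electronic energy at B3LYP-D3(BJ)/def2-SVP in the gas phase is 6.1 kcal/mol above the complex of the two partners, with C4-C9 at 1.64 Å (bond order 0.86), S8-N3 at 2.28 Å (0.69).

At 74% of that stretch the path is not yet at its end: the energy there lies 22.4 kcal/mol above the minimum at the product end of the path. The calculation gives a reaction energy of -16.3 kcal/mol in electronic energy between the minima at the two ends of the path at B3LYP-D3(BJ)/def2-SVP in the gas phase. With the geometries unchanged, a better level, ωB97M-V/def2-TZVP, gives this step a reaction energy of -26.1 kcal/mol.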